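The reactant `Fc1ccc([C:4]([CH2:3][O:8][CH:2]=[CH2:9])=[CH2:6])cc1` carries a single group other than hydrogen on its reacting atoms: a para-fluorophenyl group, bonded to C4, with the fluorine atom on the ring position opposite that attachment. C4 is double-bonded to the terminal methylene carbon C6 and single-bonded to the methylene carbon C3. C3 is bonded to the ether oxygen O8, and O8 is bonded to C2, which holds one hydrogen and a double bond to the terminal methylene carbon C9. Read from end to end, the reacting atoms make an open chain: C9, C2, O8, C3, C4, C6. Apart from the aryl group on C4, this chain bears hydrogens alone, two each on C3, C6 and C9 and one on C2. O8 separates the two carbon-carbon double bonds of the reactant, and each of them lies at one end of the chain.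

In one step, the C9-C6 bond forms, O8-C3 breaks, C2-O8 rises to a double bond, C3-C4 rises to a double bond, C9-C2 drops to a single bond and C4-C6 drops to a single bond. At the transition state the six reacting atoms form a ring with a chair shape.

The product is the open-chain aldehyde `Fc1ccc([C:4](=[CH2:3])[CH2:6][CH2:9][CH:2]=[O:8])cc1`. C2 is now the aldehyde carbon, still holding its hydrogen, and O8 is its carbonyl oxygen. C9 and C6 are two adjacent methylene groups in the new carbon chain that runs from C2 to C4. C3 is now a terminal methylene carbon, double-bonded to C4. The para-fluorophenyl group stays on C4, which ends up as an alkene carbon at the far end of the chain from the aldehyde.

For this reaction's class there is a card, counted over 55 reactions that we computed ourselves; as drawn, each is a Claisen-type [3,3]-sigmatropic rearrangement of an allyl vinyl or allyl aryl ether, sulfide or amine, and each has a path that joins its two ends; all of them are computed here along the path that passes through a chair-shaped saddle point, and start from a 5-substituted allyl vinyl ether. Energies are electronic energies at ωB97M-V/def2-TZVP//B3LYP-D3(BJ)/def2-SVP in the gas phase; a barrier counts from the minimum at the reactant end of the path. The card's barriers have a median of 30.3 kcal/mol; eight of ten lie between 26.8 kcal/mol and 32.8 kcal/mol. How far such an estimate carries, the members show: left out in turn and given the median of the others, they are missed by 1.9 kcal/mol on the mean; for 62% of them the estimate lies within two kcal/mol. For this reaction the estimate, the median of the other members, is 30.4 kcal/mol. Calculated, the barrier is 29.4 kcal/mol. This barrier lies inside the span in which eight of ten of the card's barriers lie. The estimate missed by 1.0 kcal/mol, too high; that is smaller than the card's mean error of 1.9 kcal/mol. At the saddle point, C9-C6 measures 2.24 Å to 2.38 Å in eight of ten of the card's reactions, 2.33 Å by the card's estimate and 2.32 Å in the calculation; O8-C3 measures 1.82 Å to 1.93 Å in eight of ten of the card's reactions, 1.90 Å by the card's estimate and 1.90 Å in the calculation. The saddle point is central, judged by how far the bond changes have come.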